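In `CC[C:1]#[N+:6][CH2-:7].C[C:3](C)=[CH:5]OC(F)(F)F>>CC[C:1]1=[N:6][CH2:7][C@@H:5](OC(F)(F)F)[C:3]1(C)C`, two bonds have to be made, C1-C3 and C7-C5, and none has to be broken outright; C3-C5 drops to a single bond, and C1-N6 from a triple to a double bond. C7 is joined to N6, and N6 to C1, so the two ends of one partner bridge the two carbons of the other. The product `CCC1=NC[C@@H](OC(F)(F)F)C1(C)C` holds a five-membered ring, and so does its counterpart `CCC1=NC[C@@H](C(F)(F)F)C1(C)C`.

The partner carrying C1, N6 and C7 is `[CH2-][N+]#CCC` in both reactions. The other partner is `C[C:3](C)=[CH:5]OC(F)(F)F` in the trifluoromethoxy member and `C[C:3](C)=[CH:5]C(F)(F)F` in the trifluoromethyl member. One thing differs between them, the group on C5: the trifluoromethoxy group is joined to that carbon through its oxygen, the trifluoromethyl group through its own carbon. The varied group therefore stands on an atom that gains a bond, and next to C3, the atom that gains the other one.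

What does this exchange do to the barrier? Does the bond at C5 respond alone, or do both new bonds respond? How is charge placed on C5 and C3? Throughout, the setting, unless another is named: electronic energy, ωB97M-V/def2-TZVP//B3LYP-D3(BJ)/def2-SVP, the gas phase, with a barrier measured from the separated molecules. For this pair, the calculation shows that from the trifluoromethyl member to the trifluoromethoxy member the barrier in electronic energy above the separated molecules at ωB97M-V/def2-TZVP//B3LYP-D3(BJ)/def2-SVP in the gas phase goes up by 4.8 kcal/mol, from 3.6 kcal/mol to 8.4 kcal/mol.

Now the two saddle points. The bond to ask about is C7-C5, which ends on the carbon bearing the group, and then C1-C3, one atom away from it. How far has each come? In what follows, by bond order is meant the Wiberg bond order in the IAO basis, by charge the IAO charge, at B3LYP-D3(BJ)/def2-SVP. The two members are about the same in the share of its change in bond order that C1-C3 has made, the share of its change in bond order that C7-C5 has made, the charge on C1 and the charge on C7, all at the transition state. Within the trifluoromethoxy member, C1-C3 and C7-C5 are about equally far along at the transition state of the trifluoromethoxy member. The transition state is early in both members.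

What of the two carbons of the varied partner? At C5, the carbon that holds the group, the charge on C5 at the transition state of the trifluoromethyl member, -0.28 e, is more negative than that at the transition state of the trifluoromethoxy member, -0.04 e. At its neighbour, the charge on C3 at the transition state of the trifluoromethyl member, 0.05 e, is more positive than that at the transition state of the trifluoromethoxy member, 0.01 e.

Where does the step end? The reaction energy in electronic energy between the separate, relaxed molecules of the two sides at ωB97M-V/def2-TZVP//B3LYP-D3(BJ)/def2-SVP in the gas phase for the trifluoromethyl member, -78.4 kcal/mol, and that for the trifluoromethoxy member, -77.6 kcal/mol, are about the same. A second pair of barriers comes from the geometry calculations, to be read beside the pair already given: the barrier in electronic energy above the separated molecules at B3LYP-D3(BJ)/def2-SVP in the gas phase for the trifluoromethyl member, 0.1 kcal/mol, is lower than that for the trifluoromethoxy member, 5.6 kcal/mol.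

Does the barrier go along with the charge on C3 here?

In this pair the lower barrier in electronic energy above the separated molecules at ωB97M-V/def2-TZVP//B3LYP-D3(BJ)/def2-SVP in the gas phase goes with the more positive charge on C3 at the transition state.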